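The forecaster thought first of the hydroxyl group in `COc1ccc2c(c1)c1c(n2C)CC[C@@]2([OH:5])c3ccccc3[C@@H]12.CN(C)c1cc[n+:2]([C:9](C)=O)cc1.C[C:8](=O)[O-:1]>>COc1ccc2c(c1)c1c(n2C)CC[C@@]2([O:5][C:9](C)=O)c3ccccc3[C@@H]12.C[C:8](=O)[OH:1].CN(C)c1cc[n:2]cc1`. It reasoned that O5 would attack the carbonyl carbon C9 of the acetyl dimethylaminopyridinium and that the acetate would pull H5 away as a base. The forecaster saw the drawings, the changing bonds, the method and what was asked, but no number.

The partners were expected to lie as a tight ion pair. The forecaster reasoned that part of this pairing would be given up as the acetate oxygen commits to the proton. It argued that the neutralisation of charge would make the step strongly downhill, and that this would pull the barrier down. The para amino group should make the acetyl pyridinium less electrophilic, but the pyridine should remain an excellent leaving group. A strongly basic acetate should activate the alcohol, and no stable tetrahedral intermediate was expected. The forecaster judged that the tertiary centre on its polycyclic frame would hinder approach to C9. The fused aryl ring and the neighbouring ring-junction carbon should stand in that approach, and they should raise the barrier over that of a simple alcohol.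

For the transition state the forecaster pictured a clearly pyramidalised C9. The O5-C9 bond was thought to be partly made, shorter than a van der Waals contact and longer than the final ester bond. The C9-N2 bond should be stretched, since the neutral pyridine was expected to depart along with the attack of the alkoxide-like oxygen.

The step is an acyl transfer from an acyl pyridinium ion to an alcohol, with a carboxylate taking the proton. The neural network potential OrbMol v2 yielded energies and coordinates. The potential approximates ωB97M-V with def2-TZVPD. Each electronic energy includes a correction from a small network trained on similar steps at the potential's target DFT level. The zero is the reactant-side minimum, in gas-phase electronic energy; in that minimum the molecules form one complex.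

The energy balance of the step is a -10.7 kcal/mol reaction energy from the first minimum to the last, with the products together as one complex. This step has an activation barrier of 7.8 kcal/mol. The blind forecast of 12.0 kcal/mol for the barrier lay 4.2 kcal/mol too high. The start is one located arrangement of the partners, in one conformer, which need not be the lowest.

In the products O5 bears the acetyl group, the former H5 sits on O1, and N2 has lost C9. Consider the proton next. The reactant side shows O5-H5 at 1.01 Å at the start of the path, and the transition state has an O5-H5 separation of 1.32 Å at the saddle point. Toward the acetate, the transition state holds an H5-O1 distance of 1.12 Å at the transition state, and the product has H5-O1 measuring 0.98 Å at the product end. GFN2-xTB provided the bond orders, of Wiberg's kind. Between its two oxygens, H5 appears with O5-H5 with a bond order of 0.27 at the transition state and H5-O1 with a bond order of 0.55. Inside the acetate the saddle point carries C8-O1 with a bond order of 1.29. Around C9 the same structure has O5-C9 with a bond order of 0.29 and C9-N2 with a bond order of 0.83.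

The ester linkage comes next. The product has O5-C9 of length 1.36 Å at the end of the path, and the saddle point has O5-C9 at 2.02 Å in the transition structure. The guess of 1.75 Å for O5-C9 proved 0.27 Å too short. On the pyridine side the reactant shows C9-N2 at 1.47 Å at the path's start, and the computed saddle point has C9-N2 at 1.53 Å in the transition structure. The guess of 1.85 Å for C9-N2 was 0.32 Å too long. The electronic energies contain no zero-point energy, and a hydrogen moves in this step. The path ends with the pyridine off the carbon, and a shallow adduct in between cannot be ruled out at the reference level.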